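`COc1ccc(/[CH:2]=[CH:6]\[CH2:3][N:9]=[N+:1]=[N-:8])cc1>>COc1ccc([C@@H:2]([CH:6]=[CH2:3])[N:8]=[N+:1]=[N-:9])cc1`

`CC(C)(C)/[CH:2]=[CH:6]\[CH2:3][N:9]=[N+:1]=[N-:8]>>CC(C)(C)[C@H:2]([CH:6]=[CH2:3])[N:8]=[N+:1]=[N-:9]`

As drawn, from left to right, either reaction is a [3,3]-sigmatropic shift of an allylic azide (Winstein rearrangement).

Same in the 4-methoxyphenyl member and the tert-butyl member: a chain of three nitrogens, N9, N1 and N8, is attached through N9 to the methylene carbon C3. C3 is bonded to C6, and C6 is double-bonded to C2. The bond changes are the same in both reactions: N8-C2 forms, N9-C3 breaks, C3-C6 rises to a double bond, and C6-C2 drops to a single bond. The terminal nitrogen N8 ends up on C2, and N9, bound to C3 in the reactant, becomes the terminal nitrogen of the product.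

One thing differs: the group on C2. In the 4-methoxyphenyl member it is a benzene ring joined to C2, with a methoxy group on the ring carbon opposite that link. In the tert-butyl member it is a quaternary carbon carrying three methyl groups. Either way the group sits directly on C2, an atom that takes on a new bond to nitrogen, and C6 separates it from C3.

Each product is again an allylic azide. C2 now carries a hydrogen, the group, N8 and C6. It is a stereocentre in both products, and C6 and C3 make up a terminal vinyl group.

The barriers are given at B3LYP-D3(BJ)/def2-SVP, in the gas phase, all of them; the zero of both barriers is the reactant at its lowest located minimum; both kinds of energy are computed on one set of geometries, optimised at B3LYP-D3(BJ)/def2-SVP, with the harmonic frequencies from there; gaps of 1.0 kcal/mol or less are left uncalled; a free energy here means 298.15 K and an ideal gas at 1 atm for every molecule.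

The barriers in electronic energy are 26.0 kcal/mol for the 4-methoxyphenyl member and 24.3 kcal/mol for the tert-butyl member, a gap of 1.7 kcal/mol with the tert-butyl member as the lower.

In free energy one finds a barrier of 25.5 kcal/mol for the 4-methoxyphenyl member and of 24.2 kcal/mol for the tert-butyl member: the two lie 1.3 kcal/mol apart, and the tert-butyl member has the lower barrier.

The 4-methoxyphenyl member's barrier moves by -0.5 kcal/mol from electronic energy to free energy, the tert-butyl member's by -0.1 kcal/mol; taken as the tert-butyl member's barrier less the 4-methoxyphenyl member's, the gap is -1.7 kcal/mol in electronic energy and -1.3 kcal/mol in free energy, a move of 0.4 kcal/mol.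

Among 107 counted pairs that 83 reactions of the class form, the median size of a barrier's move is 0.1 kcal/mol, that of a gap's move 0.3 kcal/mol; 0.6 kcal/mol or less is the move of eight gaps in ten; 93 of the pairs have a gap that is called in electronic energy: in free energy the order is kept in 88 of these, turned round in none and too close to call in 5; this pair is among those counted.

With a further pair of the class in view, take the gap in electronic energy as the estimate of the gap in free energy, usually to within 0.6 kcal/mol; a single barrier moves no further here than a gap: 0.1 kcal/mol in the median against 0.3 kcal/mol; what is counted is what the change of the kind of energy does to a pair's gap, not the error of the harmonic treatment.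

The gap of this pair moves by 0.4 kcal/mol, which lies within the 0.6 kcal/mol that covers eight cases of ten; the tert-butyl member has the lower barrier in electronic energy and in free energy alike: the order holds.

How often such an estimate holds was counted on some computed cases of the class; for further cases it may hold less often.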